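`C1CC1C1CC[C:9](=[O+:3][O-:2])CC1`

The bonds at stake are C9-O2 and C9-O3 in the reaction `C1CC1C1CC[C:9](=[O+:3][O-:2])CC1>>C1CC1C1CC[C:9]2(CC1)[O:2][O:3]2`. The step drawn here, read from left to right, is a closure of a carbonyl oxide to a dioxirane. The reactant is a six-membered carbocycle in which the ring carbon C9 carries an exocyclic double bond to O3. O3 bears a formal positive charge and is bonded in turn to the terminal oxygen O2, which bears a formal negative charge. The ring carbon opposite C9 carries a cyclopropyl group. C9 has two methylene neighbours in the ring and bears no hydrogen, and O2 has O3 as its single bonded partner. The one bond that forms is C9-O2, which closes from the terminal oxygen onto the carbon that already holds O3. C9-O3 drops to a single bond. The product has a new three-membered ring of C9, O2 and O3, spiro-joined at C9 to the carbocycle; C9 now bears four single bonds, two to oxygen and two to ring carbons, and neither oxygen carries a formal charge. The geometries come from B3LYP-D3(BJ)/def2-SVP; the barriers, electronic energies in the gas phase, count from the reactant at its lowest located minimum. This step's barrier reads 22.2 kcal/mol at B3LYP/def2-SVP and 22.1 kcal/mol at B3LYP-D3(BJ)/def2-SVP, a move by -0.1 kcal/mol. In its class 32 steps are computed alike, median move 0.0 kcal/mol; eight of ten of those steps lie between -0.9 kcal/mol and +0.3 kcal/mol: this step lies inside that span. Little comes from the class's median move, 0.0 kcal/mol, so look to the allowance; the B3LYP-D3(BJ)/def2-SVP barrier of a next step computed alike is estimated from its B3LYP/def2-SVP barrier by adding the class's median, and 0.9 kcal/mol is the allowance: in the class itself that held for eight of ten or more of the steps. Left as it stands, this step's 22.2 kcal/mol at B3LYP/def2-SVP lies 0.1 kcal/mol from its barrier at B3LYP-D3(BJ)/def2-SVP; the class's median added gives a sum of 22.2 kcal/mol, 0.1 kcal/mol away: within the allowance. This step is not among the 32 steps counted.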